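Start with the groups around the reacting atoms in `O=c1o[cH:1][cH:6][cH:7][cH:9]1.CO[C:4](C)=[CH2:2]>>CO[C@@:4]1(C)[C@@H:1]2OC(=O)[C@@H:9]([CH:7]=[CH:6]2)[CH2:2]1`. What do you find at C1 of the pyrone? One hydrogen and the ring oxygen. And at C9, at the far end of the carbon chain C1, C6, C7, C9? One hydrogen and the carbonyl carbon, which is bonded to that same ring oxygen. Now the alkene: C4 carries a methoxy group and a methyl group, and C2 is a methylene end.

The step drawn here, read from left to right, is a Diels-Alder reaction of a 2-pyrone with an alkene.

What is new on the product side? C9-C2 forms and C1-C4 forms, and these two new bonds tie the two alkene carbons to the two ends of that carbon chain. What is gone? Three double bonds as drawn: C2-C4 drops to a single bond, C6-C1 drops to a single bond, and C9-C7 drops to a single bond. C7-C6 rises to a double bond. What do you have at the end? One molecule, `CO[C@:4]1(C)[CH2:2][C@@H:9]2[CH:7]=[CH:6][C@H:1]1OC2=O`, a bicycle in which C1 and C9 are the bridgeheads, linked by three bridges of two atoms each: the ring oxygen with the carbonyl carbon, C6 with C7, and C4 with C2. C4 is now bonded to one oxygen and three carbons.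

The energies are electronic, in the gas phase; by reaction energy is meant the difference between the separate, relaxed molecules of the two sides; only the level of the energy changes: the geometries are those of B3LYP-D3(BJ)/def2-SVP. This step's reaction energy reads -9.5 kcal/mol at B3LYP/def2-SVP and -19.0 kcal/mol at B3LYP-D3(BJ)/def2-SVP: the reaction energy shifts by -9.5 kcal/mol. In this class, with 317 steps counted, the same change of level shifts the reaction energy by -10.4 kcal/mol in the median, by -12.2 kcal/mol to -8.8 kcal/mol in eight of ten; this step, one of those counted, lies inside that span. Given a further step of the class, take 10.4 kcal/mol off its reaction energy at B3LYP/def2-SVP to estimate the one at B3LYP-D3(BJ)/def2-SVP, usually to within 1.8 kcal/mol, that span's farthest reach from its median; the margin tells how well the one level can stand in for the other in this class, not how accurate either is. On this step: -9.5 kcal/mol less 10.4 kcal/mol gives -19.9 kcal/mol; the calculation at B3LYP-D3(BJ)/def2-SVP has -19.0 kcal/mol, 0.9 kcal/mol away, inside the margin.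

How often such an estimate holds was counted on some computed cases of the class; for further cases it may hold less often.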